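Two bonds have to be made in the step `CN(C)C(=O)[N-:2]/[N+:9](C)=[N:8]/C.[CH:6]#[CH:3]>>CN(C)C(=O)[N:2]1[N:9](C)[N:8](C)[CH:6]=[CH:3]1`: N8-C6 and N2-C3. What has to give way for them? N8-N9 drops to a single bond, and the triple bond C6-C3 ends as a double bond. The step drawn here, read from left to right, is a 1,3-dipolar cycloaddition of an azimine to an alkyne.

Look at the atoms you start from. N2 carries the formal negative charge and the carbonyl group, N9 the formal positive charge and a methyl group, N8 another methyl group. So the chain N2, N9, N8 offers its two outer nitrogens to the two carbons of `[CH:6]#[CH:3]`. Your product `CN(C)C(=O)[N:2]1[CH:3]=[CH:6][N:8](C)[N:9]1C` has N2, N9, N8, C6 and C3 in a five-membered ring and carries no formal charges.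

What about the path between? The saddle point and the minima on both sides were optimised at B3LYP-D3(BJ)/def2-SVP. At the saddle point the reacting atoms form a ring of five atoms. Every other level you meet here is a single point on those geometries.

Two questions stay open. How high is the barrier, and how far does its value differ from level to level? One convention to hold on to: the level is B3LYP-D3(BJ)/def2-SVP in the gas phase and the energies are given in electronic energy, unless something else is named; a barrier is counted from the separated molecules.

Take the shifts now. What does leaving the geometry's own level do? Set against B3LYP-D3(BJ)/def2-SVP, B3LYP/6-31G(d)//B3LYP-D3(BJ)/def2-SVP raises the barrier, counted from the separated molecules, by 6.0 kcal/mol, both in electronic energy in the gas phase. And what of the dispersion term, taken on its own? At B3LYP-D3(BJ)/def2-SVP, in electronic energy, the D3(BJ) dispersion term lowers the barrier, counted from the separated molecules, by 7.0 kcal/mol. With the shifts in hand, you can ask for the barriers themselves. On the geometries optimised at B3LYP-D3(BJ)/def2-SVP, the saddle point's and those of the minima on both sides, the barrier in electronic energy above the separated molecules in the gas phase comes to 9.7 kcal/mol at B3LYP-D3(BJ)/def2-SVP, 15.6 kcal/mol at B3LYP/6-31G(d) and 16.6 kcal/mol at B3LYP/def2-SVP.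

Now the product side, counted against the same two reactants. The calculation gives a reaction energy in electronic energy between the separate, relaxed molecules of the two sides at B3LYP-D3(BJ)/def2-SVP in the gas phase that comes to -59.1 kcal/mol. The next single point brings a reaction energy in electronic energy between the separate, relaxed molecules of the two sides at B3LYP/6-31G(d)//B3LYP-D3(BJ)/def2-SVP in the gas phase that comes to -52.8 kcal/mol. The remaining single point brings a reaction energy in electronic energy between the separate, relaxed molecules of the two sides at B3LYP/def2-SVP//B3LYP-D3(BJ)/def2-SVP in the gas phase that comes to -52.6 kcal/mol.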